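Let us start with what stands on the board. The diene `[CH2:7]=[CH:2][C:9](=[CH2:6])CC` carries an ethyl group on C9, one of its two inner carbons; C2, the other inner carbon, bears only hydrogen, and both ends, C7 and C6, are methylene ends. The partner `[CH2:4]=[CH:3]C(N)=O` has a primary amide group on C3, while C4 is again a plain methylene end. In the product `CC[C:9]1=[CH:2][CH2:7][CH2:4][C@H:3](C(N)=O)[CH2:6]1` we read a six-membered carbocycle with the amide on C3 and the ethyl group still on C9.

Which bonds must change to get there? Two new bonds are needed: C7-C4 forms and C6-C3 forms. Within the diene, C7-C2 drops to a single bond and C9-C6 drops to a single bond, while C2-C9 rises to a double bond. In the amide partner, C4-C3 drops to a single bond. So the amide-bearing carbon is joined to the diene end that lies next to the ethyl-bearing carbon. At the saddle point the reacting atoms form a ring of six, the diene is s-cis and the approach is endo.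

How high is that saddle point, and how much does the answer depend on the level we ask? Before we write any energy, the convention: what follows is electronic energy at B3LYP-D3(BJ)/def2-SVP in the gas phase wherever nothing else is named, with each barrier counted from the separated molecules. All geometries, saddle point and minima alike, come from this level; every other level is a single point on them.

At the geometry's own level we get a 10.0 kcal/mol barrier in electronic energy above the separated molecules at B3LYP-D3(BJ)/def2-SVP in the gas phase, and for the whole step a reaction energy in electronic energy between the separate, relaxed molecules of the two sides at B3LYP-D3(BJ)/def2-SVP in the gas phase that comes to -47.8 kcal/mol.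

What remains if we take the dispersion term away? Then we have a 20.0 kcal/mol barrier in electronic energy above the separated molecules at B3LYP/def2-SVP//B3LYP-D3(BJ)/def2-SVP in the gas phase. Put as a shift, at B3LYP-D3(BJ)/def2-SVP, in electronic energy, the D3(BJ) dispersion term lowers the barrier, counted from the separated molecules, by 10.0 kcal/mol. For the step as a whole this level yields a reaction energy in electronic energy between the separate, relaxed molecules of the two sides at B3LYP/def2-SVP//B3LYP-D3(BJ)/def2-SVP in the gas phase that comes to -38.7 kcal/mol.

Next on our list, the calculation gives a 16.3 kcal/mol barrier in electronic energy above the separated molecules at M06-2X/def2-TZVP//B3LYP-D3(BJ)/def2-SVP in the gas phase. Against our starting level, in electronic energy in the gas phase, the change from B3LYP-D3(BJ)/def2-SVP to M06-2X/def2-TZVP//B3LYP-D3(BJ)/def2-SVP raises the barrier, counted from the separated molecules, by 6.3 kcal/mol. Beside it stands a reaction energy in electronic energy between the separate, relaxed molecules of the two sides at M06-2X/def2-TZVP//B3LYP-D3(BJ)/def2-SVP in the gas phase that comes to -45.8 kcal/mol.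

One level is left. Here we find a 16.9 kcal/mol barrier in electronic energy above the separated molecules at ωB97X-D/6-311+G(d,p)//B3LYP-D3(BJ)/def2-SVP in the gas phase, along with a reaction energy in electronic energy between the separate, relaxed molecules of the two sides at ωB97X-D/6-311+G(d,p)//B3LYP-D3(BJ)/def2-SVP in the gas phase that comes to -49.7 kcal/mol. And for the shift, in electronic energy in the gas phase, the change from B3LYP-D3(BJ)/def2-SVP to ωB97X-D/6-311+G(d,p)//B3LYP-D3(BJ)/def2-SVP raises the barrier, counted from the separated molecules, by 6.8 kcal/mol.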